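Bonds to make and break in `CC(=O)OC[N+:2]([BH-:9](C)C)=[CH2:1]>>CC(=O)OC[N:2]([B:9](C)C)[CH3:1]`: H9-C1 forms and B9-H9 breaks, in the same step, with H9 going across from boron to carbon. The reactant is one molecule with two formal charges, plus on N2 and minus on B9. B9 has four bonds: one to N2, one to H9 and two to methyl groups. N2 holds three neighbours: B9, C1 through a double bond, and the methylene carbon of an acetoxymethyl group. That group's ester oxygen stands two bonds away from N2, and its acetyl carbonyl lies beyond the oxygen. C1 is a bare methylene end, with two hydrogens and N2 as its only partners. B9 and C1 are both direct neighbours of N2, with no bond between them. On the carbon side, C1-N2 drops to a single bond as H9 arrives. What is new in the product: C1 is now a methyl group on N2, B9 has three bonds and bears no hydrogen, and both formal charges are gone.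

Of this reaction's class 37 reactions are computed by us and summarised on a card (the numbers of one class's reactions, counted together); each is, as drawn, a hydride shift from boron to carbon in the Lewis adduct of a borane and an imine; they all start from the adduct of borane or dimethylborane and an imine of formaldehyde, and have their barrier counted from that adduct, not from the free reactants. Measured from the minimum at the reactant end of the path, every barrier here is an electronic energy at ωB97M-V/def2-TZVP//B3LYP-D3(BJ)/def2-SVP in the gas phase. The barriers on the card centre on a median of 25.5 kcal/mol and, for eight of ten, stay between 22.3 kcal/mol and 27.5 kcal/mol. With each member left out in turn, the median of the others misses its barrier by 1.9 kcal/mol on the mean and comes within two kcal/mol for 68% of them. Made without this reaction, the estimate is 25.6 kcal/mol. This reaction's barrier from the calculation itself is 23.9 kcal/mol. That lies inside the span of the card's middle eight tenths. By 1.7 kcal/mol the estimate is too high: a miss about as large as the card's mean error, 1.9 kcal/mol. At the saddle point, the card has H9-C1 between 1.89 Å and 2.07 Å in eight of ten reactions and estimates 1.95 Å; calculated: 1.97 Å; the card has B9-H9 between 1.25 Å and 1.27 Å in eight of ten reactions and estimates 1.26 Å; calculated: 1.27 Å.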